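How high is the barrier for the step drawn here, `C[N+:5](=[CH2:4])[CH-:2]/[CH:6]=[C:7](/c1ccc(Br)cc1)[CH3:10]>>C[N:5]([CH3:4])/[CH:2]=[CH:6]\[C:7](c1ccc(Br)cc1)=[CH2:10]`? As drawn, from left to right, this step is a [1,6] shift of hydrogen from a methyl group, cis to the dipole on the far carbon of the vinyl group, to the methylene end of a vinyl azomethine ylide, giving an N-methyl-1-aminodiene.

Start with what the drawing gives. N5 carries a methyl group, is double-bonded to the methylene carbon C4, and is also bonded to C2, the carbon with the negative charge. C2 is bonded to C6, and C6 is double-bonded to C7. C7 holds the bromophenyl ring and the methyl carbon C10. One bond forms, H10-C4, and one breaks, H10-C10. The chain between them changes as well: C10-C7 rises to a double bond, C7-C6 drops to a single bond, C6-C2 rises to a double bond and N5-C4 drops to a single bond. N5 then holds two methyl groups and no formal charge.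

Where does the hydrogen stand at the top of the pass? The transition state shows H10-C4 at 1.51 Å and H10-C10 at 1.28 Å at the transition state. For scale, the path has H10-C10 measuring 1.12 Å at the reactant end of the path and H10-C4 measuring 1.11 Å at the product end of the path.

The charges are IAO charges and the bond orders are of Wiberg's kind, in the IAO basis, at B3LYP-D3(BJ)/def2-SVP. How far has each of the two bonds come? H10-C4 has made 33% of its change in bond order at the transition state, and H10-C10 has made 35% of its change in bond order. H10-C10 and H10-C4 are about equally far along at the transition state. What about the chain between them? At the saddle point the calculation has a C6-C2 bond order of 1.45 at the transition state and a C7-C6 bond order of 1.38. Does the travelling hydrogen pick up charge on its way over? The optimised structures have 0.13 e on H10 at the reactant end of the path and 0.14 e on H10 at the transition state.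

Where does this put the saddle point between reactant and product? This is an early transition state, and the path has a single stage.

Now the cost. The setting, unless another is named: electronic energy, ωB97M-V/def2-TZVP//B3LYP-D3(BJ)/def2-SVP, the gas phase, with a barrier measured from the reactant at its lowest located minimum. The calculation gives a 7.6 kcal/mol barrier in electronic energy above the reactant at its lowest located minimum at ωB97M-V/def2-TZVP//B3LYP-D3(BJ)/def2-SVP in the gas phase. The step ends with a -23.8 kcal/mol reaction energy in electronic energy between the reactant and the product, each at its lowest located minimum at ωB97M-V/def2-TZVP//B3LYP-D3(BJ)/def2-SVP in the gas phase.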